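Which of the two lactone paths open to the ketene `CC=C=O` and the aldehyde `CC(C)(C)OCC=O` has the lower barrier, and what sets its transition state apart from that of the other path?

Start with the structures as drawn, `C[CH:9]=[C:4]=O` and `CC(C)(C)OC[CH:1]=[O:2]`. In the ketene, C9 bears a methyl group and a hydrogen, and its neighbour C4 bears the terminal oxygen. In the aldehyde, C1 bears a hydrogen and a methylene group, this methylene group leads through an ether oxygen to a tert-butyl group, and O2 is the carbonyl oxygen on C1. The whole reaction reads `C[CH:9]=[C:4]=O.CC(C)(C)OC[CH:1]=[O:2]>>CC(C)(C)OC[C@@H:1]1[C@H:9](C)[C:4](=O)[O:2]1`. C9-C1 is a new bond, C4-O2 is a new bond, C9-C4 drops to a single bond, and C1-O2 drops to a single bond. A four-membered lactone ring closes. Both paths share these bond changes, and they go by different names: the cis lactone path ends at `C[C@@H:9]1[C:4](=O)[O:2][C@@H:1]1COC(C)(C)C`, the trans lactone path at `C[C@H:9]1[C:4](=O)[O:2][C@@H:1]1COC(C)(C)C`. In both lactones the methyl group stays on C9 and the side chain stays on C1, and these are neighbouring ring carbons.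

Three things are open. How far have the forming bonds come at each transition state? How high is each barrier from the common zero? And which atoms carry a different charge at the two transition states?

By bond order is meant the Wiberg bond order in the IAO basis, by charge the IAO charge, at B3LYP-D3(BJ)/def2-SVP. Each path is now followed to its saddle point in turn. On average the two forming bonds stand at 35% of their change in bond order at the transition state of the cis lactone path. Next, on average the two forming bonds stand at 43% of their change in bond order at the transition state of the trans lactone path.

The energies come now. Unless something else is named, an energy here is an electronic energy at ωB97M-V/def2-TZVP on geometries from B3LYP-D3(BJ)/def2-SVP in the gas phase, and a barrier is counted from the separated molecules. How much energy does the ring closure release on each path? In the calculation, the reaction energy in electronic energy between the separate, relaxed molecules of the two sides at ωB97M-V/def2-TZVP//B3LYP-D3(BJ)/def2-SVP in the gas phase on the cis lactone path, -36.3 kcal/mol, and that on the trans lactone path, -36.7 kcal/mol, are about the same. And how high are the barriers? Going from the cis lactone path to the trans lactone path raises the barrier in electronic energy above the separated molecules at ωB97M-V/def2-TZVP//B3LYP-D3(BJ)/def2-SVP in the gas phase by 1.7 kcal/mol, from 21.8 kcal/mol to 23.5 kcal/mol. The cis lactone path is favoured over the trans lactone path, of the paths computed. Beside these stands a second pair of barriers: the barrier in electronic energy above the separated molecules at B3LYP-D3(BJ)/def2-SVP in the gas phase on the cis lactone path, 18.3 kcal/mol, and that on the trans lactone path, 18.6 kcal/mol, are about the same.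

What separates the two transition states? As for their place on the path, the transition state of the cis lactone path is early, and the transition state of the trans lactone path is central. For the balance between the forming bonds, the synchronicity at the transition state of the cis lactone path, 0.89, is larger than that at the transition state of the trans lactone path, 0.74.

Now the charges on the reacting atoms. The ketene side shows -0.27 e on C9 at the transition state of the cis lactone path and -0.29 e on C9 at the transition state of the trans lactone path. At its neighbouring atom, the charge on C4 at the transition state of the cis lactone path, 0.45 e, and that at the transition state of the trans lactone path, 0.43 e, are about the same. On the aldehyde side, the charge on C1 at the transition state of the trans lactone path, 0.20 e, is more negative than that at the transition state of the cis lactone path, 0.24 e, and the charge on O2 at the transition state of the trans lactone path, -0.33 e, is more positive than that at the transition state of the cis lactone path, -0.43 e.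

Does the charge on O2 go along with the barrier here?

In this pair the lower barrier in electronic energy above the separated molecules at ωB97M-V/def2-TZVP//B3LYP-D3(BJ)/def2-SVP in the gas phase goes with the more negative charge on O2 at the transition state.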